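`CO[C:6]1=[CH:3][C@H:1](c2cccnc2)[C:7]1=O`

A methoxy group sits on C6, a ring carbon of the drawn double bond, and C6 is also joined to the carbonyl carbon C7. The other carbon of that double bond, C3, carries one hydrogen. C1, the saturated carbon between C3 and C7, carries one hydrogen and a pyridyl group. The ring of the reactant has four atoms, all of them carbon. The step as drawn is `CO[C:6]1=[CH:3][C@H:1](c2cccnc2)[C:7]1=O>>CO[C:6](/[CH:3]=[CH:1]\c1cccnc1)=[C:7]=O`. As drawn, from left to right, this step is an electrocyclic ring opening of a cyclobutenone to a vinylketene.

The drawn structures fix the bookkeeping. C7-C1 breaks. C7-C6 rises to a double bond, C3-C1 rises to a double bond, and C6-C3 drops to a single bond. C7 keeps its oxygen and stands at the centre of the ketene unit. C1 is drawn as a stereocentre in the reactant and as an alkene carbon in the product, where the pyridyl group lies on the same side of the new double bond as C6. Neither the methoxy group nor the pyridyl ring has a bond among those that change.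

From the structures one would expect a single transition state, with no intermediate and no shoulder on the way. The forecaster reasoned that no proton would move and no second bond would form, so the electrons should shift in one cyclic rearrangement. The forecaster reasoned that the methoxy group on C6 would stabilise the developing ketene (probably a mistaken premise, as an alkoxy group usually destabilises a ketene) and lower the barrier. The forecaster thought that the pyridyl group on C1 would rotate inward, and that this sense of rotation would raise the barrier. The forecaster expected these two effects to offset each other in part, leaving a barrier in the usual range for cyclobutenone openings. The forecaster pictured C7-C1 at the saddle point as stretched yet still unbroken, and it judged the transition state to be central.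

How high is the climb, and where along it does the saddle point lie? Unless something else is named, an energy here is an electronic energy at B3LYP-D3(BJ)/def2-SVP in the gas phase, and a barrier is counted from the minimum at the reactant end of the path. Bond orders are Wiberg bond orders in the IAO basis and charges are IAO charges. The bond to watch on the way up is the one that breaks, C7-C1. At 23% of the stretch of the path in which the bonds change the electronic energy at B3LYP-D3(BJ)/def2-SVP in the gas phase is 15.5 kcal/mol above the minimum at the reactant end of the path, with C7-C1 at 1.84 Å (bond order 0.72).

The next place to look is the saddle point itself, with the same bond in view. The transition state lies at 63% of the stretch of the path in which the bonds change. At 63% of the stretch of the path in which the bonds change the electronic energy at B3LYP-D3(BJ)/def2-SVP in the gas phase is 29.2 kcal/mol above the minimum at the reactant end of the path, with C7-C1 at 2.23 Å (bond order 0.34). The climb to this point comes out as a 29.2 kcal/mol barrier in electronic energy above the minimum at the reactant end of the path at B3LYP-D3(BJ)/def2-SVP in the gas phase. Beside it stands a 34.3 kcal/mol barrier in electronic energy above the minimum at the reactant end of the path at ωB97M-V/def2-TZVP//B3LYP-D3(BJ)/def2-SVP in the gas phase. The blind forecast of 30.0 kcal/mol for the barrier in electronic energy above the minimum at the reactant end of the path at B3LYP-D3(BJ)/def2-SVP in the gas phase came out 0.8 kcal/mol too high, which counts as a hit. On the position of the saddle point, the blind forecast that the transition state would be central does not hold: judged by how far the bond changes have come, the transition state is late. The forecast that the path would run in one stage holds: the path runs in one stage.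

Then the descending side of the profile comes into view, again through C7-C1. At 95% of the stretch of the path in which the bonds change the electronic energy at B3LYP-D3(BJ)/def2-SVP in the gas phase is 22.5 kcal/mol above the minimum at the reactant end of the path, with C7-C1 at 2.53 Å (bond order 0.12). The point at 95% of that stretch is not the path's end: its energy stands 11.8 kcal/mol above the minimum at the product end of the path. The calculation gives a reaction energy in electronic energy between the minima at the two ends of the path at B3LYP-D3(BJ)/def2-SVP in the gas phase that comes to 10.7 kcal/mol.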